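`[C-:7]#[O+:3].[H]/N=[C:9](/CN)[C:5]#N`

Let us draw the ring on the board: C7, C9 and C5, the three reacting atoms that form the ring at the transition state. C7 is the carbon of `[C-:7]#[O+:3]`, and it carries O3. C9 and C5 sit next to each other in `[H]/N=[C:9](\[C:5]#N)CN`: C9 is the imine carbon, which also holds the aminomethyl group, and C5 is the carbon of the cyano group. The whole change, with labels, is `[C-:7]#[O+:3].[H]/N=[C:9](/CN)[C:5]#N>>[H]/N=[C:9](/CN)[C:7](=[O:3])[C:5]#N`.

What do the drawings demand? In the product `[H]/N=[C:9](/CN)[C:7](=[O:3])[C:5]#N` the carbon C7 stands between C9 and C5, as a carbonyl carbon. So two bonds form and one bond breaks. C7-C9 forms. C7-C5 forms. C9-C5 breaks, and the cyano group ends up on the carbonyl carbon. O3 stays on C7 throughout.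

That leaves us with questions that the drawings cannot settle. Do the three bonds change together, or one after the other, and in which sequence? Where on the path does the transition state lie? And how high does the energy stand there?

Two conventions go up in the corner of the board, so that we all mean the same thing by our words. On the bonding side, charges are IAO charges and bond orders are Wiberg bond orders in the IAO basis. On the energy side, what follows is electronic energy at B3LYP-D3(BJ)/def2-SVP in the gas phase wherever nothing else is named, with each barrier counted from the complex of the two partners.

Now we walk along the path from the reactant end. At the start of the stretch we look at the three distances in the triangle, and we ask where C7 stands relative to its two future neighbours. There, 1% into the stretch of the path in which the bonds change, the electronic energy at B3LYP-D3(BJ)/def2-SVP in the gas phase stands at 15.5 kcal/mol above the complex of the two partners; C7-C9 is 2.23 Å long (bond order 0.11), C7-C5 is 2.62 Å long (0.02), C9-C5 is 1.48 Å long (1.01).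

Next we ask for the sequence, taking the two bonds to C9 as our pair, the one that is made and the one that is given up. The calculation finds that along the path C9-C5 lags behind C7-C9. For the two remaining partners of C5, the old one and the new one, along the path C7-C5 lags behind C9-C5.

With that in mind we move on to the top of the profile. As for its place, the transition state lies at 51% of the stretch of the path in which the bonds change. What we look at there is again the triangle: how long each of its sides is, and what bond order each side carries. In the optimised structure, 51% into the stretch of the path in which the bonds change, the electronic energy at B3LYP-D3(BJ)/def2-SVP in the gas phase stands at 71.3 kcal/mol above the complex of the two partners; C7-C9 is 1.52 Å long (bond order 0.91), C7-C5 is 2.21 Å long (0.21), C9-C5 is 1.91 Å long (0.43).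

What remains is the height of this saddle point as a barrier, given once at the level of the geometry and once with the second functional on the same geometry. The climb comes out as a 71.3 kcal/mol barrier in electronic energy above the complex of the two partners at B3LYP-D3(BJ)/def2-SVP in the gas phase. The single-point energy beside it gives a 76.5 kcal/mol barrier in electronic energy above the complex of the two partners at ωB97M-V/def2-TZVP//B3LYP-D3(BJ)/def2-SVP in the gas phase.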